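`N#CC[N:1]=[N+:9]=[N-:7].Clc1ccc(C[C:4]#[CH:8])cc1`

Two bonds have to be made: N1-C4 and N7-C8. No bond is drawn as breaking. I write the step down so that I can read the atoms off it: `N#CC[N:1]=[N+:9]=[N-:7].Clc1ccc(C[C:4]#[CH:8])cc1>>N#CC[n:1]1[n:9][n:7][cH:8][c:4]1Cc1ccc(Cl)cc1`. As drawn, from left to right, this step is a 1,3-dipolar cycloaddition of an azide to an alkyne.

I start with the azide. N1 is bonded to a methylene carbon, and that carbon carries the cyano group. N1 is joined to N9, and N9 is joined to N7. N9 bears the formal plus charge. N7 bears the formal minus charge. N1-N9 and N9-N7 are both drawn double.

Now the alkyne. C4-C8 is drawn triple. C4 carries a methylene carbon, and that carbon leads to a benzene ring with chlorine at the para position. C8 carries the hydrogen.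

Now the product, `N#CC[n:1]1[n:9][n:7][cH:8][c:4]1Cc1ccc(Cl)cc1`. It holds a new ring of five atoms. I walk round that ring by label: N1, N9, N7, C8, C4, and back to N1. C4 and N1 are neighbours there, so the methylene on C4 and the methylene on N1 stand on adjacent ring atoms. The hydrogen stays on C8. The product is drawn with no formal charges.

That settles the connectivity. Everything else needs numbers. For those, unless something else is named, an energy here is an electronic energy at B3LYP-D3(BJ)/def2-SVP in the gas phase and a barrier is counted from the complex of the two partners. I also fix one term: bond orders are Wiberg bond orders in the IAO basis.

The atoms to watch are N1 and C4, and N7 and C8. 26% of the way along the stretch of the path in which the bonds change, the electronic energy at B3LYP-D3(BJ)/def2-SVP in the gas phase lies 18.9 kcal/mol above the complex of the two partners; N1-C4 measures 2.29 Å (bond order 0.20), N7-C8 measures 2.16 Å (0.28).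

How high is the climb? It comes to a 19.0 kcal/mol barrier at B3LYP-D3(BJ)/def2-SVP in the gas phase, in electronic energy, above the complex of the two partners. Beside it stands a 24.0 kcal/mol barrier at ωB97M-V/def2-TZVP//B3LYP-D3(BJ)/def2-SVP in the gas phase, in electronic energy, above the complex of the two partners.

Where does the transition state lie? 29% of the stretch of the path in which the bonds change lies before the transition state.

How far have the two forming bonds come there? The two forming bonds have made 22% of their change in bond order at the transition state, on average: by that measure (under 40% early, over 60% late) it is early; where it lies on the way, in per cent of the stretch, is another measure. The path has a single stage.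

I go on with N1-C4 and N7-C8. 51% of the way along the stretch of the path in which the bonds change, the electronic energy at B3LYP-D3(BJ)/def2-SVP in the gas phase lies 10.6 kcal/mol above the complex of the two partners; N1-C4 measures 2.06 Å (bond order 0.50), N7-C8 measures 1.83 Å (0.69).

At 51% of that stretch the path is not yet at its end: the energy there lies 79.0 kcal/mol above the minimum at the product end of the path. The calculation gives a -68.4 kcal/mol reaction energy at B3LYP-D3(BJ)/def2-SVP in the gas phase, in electronic energy, between the minima at the two ends of the path.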